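`C[C-:5]=[N+:6]=[C:3](O)/[CH:2]=[CH:7]/C`

Five atoms make up the ring in which everything happens here: C5, N6, C3, C2 and C7. In the open-chain starting material `C[C-:5]=[N+:6]=[C:3](O)/[CH:2]=[CH:7]/C` they already lie in a row. C5 carries a methyl group and a formal negative charge, and it is drawn with a double bond to N6, which carries the formal positive charge. N6 is drawn with a second double bond to C3, the carbon that bears the hydroxyl group. C3 is joined by a single bond to C2, and C2 is doubly bonded to C7, the alkene carbon with the other methyl group. The two ends of this row, C5 and C7, are not bonded to each other.

In the product `C[C:5]1=[N:6][C:3](O)=[CH:2][CH:7]1C` they are. The bond C7-C5 forms, so a five-membered ring closes with one nitrogen in it. The rest of the change is a shift of double bonds around that ring. C7-C2 drops to a single bond. C3-C2 rises to a double bond. C3-N6 drops to a single bond. The formal charges on C5 and N6 are gone in the drawn product, and C7 ends up as a saturated ring carbon holding its methyl group and one hydrogen.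

For somebody who wants to make this ring, the open questions are plain ones. How high is the climb? Where along the bond changes does the top of the climb lie? How long is the gap between C5 and C7 at different places along the way, and where does the energy stand there?

Two conventions are needed to read what comes next. For the energies, energies are given in electronic energy at B3LYP-D3(BJ)/def2-SVP in the gas phase, unless something else is named, and a barrier is counted from the minimum at the reactant end of the path. For the bonding, bond orders are Wiberg bond orders in the IAO basis and charges are IAO charges.

Does the molecule stop anywhere between open chain and ring? According to the calculation, the path runs in one stage.

The thing to watch is the one new bond, the contact between the two chain ends. Starting the walk from the reactant end, 25% into the stretch of the path in which the bonds change, the electronic energy at B3LYP-D3(BJ)/def2-SVP in the gas phase stands at 7.9 kcal/mol above the minimum at the reactant end of the path; C7-C5 is 2.64 Å long (bond order 0.20).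

Where is the top? The calculation finds that the transition state comes at 36% of the stretch of the path in which the bonds change, and judged by how far the bond changes have come, the transition state is early. For the climb itself the calculation gives a barrier of 8.5 kcal/mol in electronic energy above the minimum at the reactant end of the path at B3LYP-D3(BJ)/def2-SVP in the gas phase. Single-point energies on the same geometries give a barrier of 6.7 kcal/mol in electronic energy above the minimum at the reactant end of the path at ωB97M-V/def2-TZVP//B3LYP-D3(BJ)/def2-SVP in the gas phase.

Past the top, the next thing to ask is where the new bond reaches its midpoint. The calculation finds that C7-C5 is half changed at 56% of the stretch of the path in which the bonds change.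

What remains is to look at the chain ends once more on the product side of the path, again at the distance from C5 to C7 and at the energy that goes with it. There the calculation finds that 76% into the stretch of the path in which the bonds change, the electronic energy at B3LYP-D3(BJ)/def2-SVP in the gas phase stands at -6.1 kcal/mol above the minimum at the reactant end of the path; C7-C5 is 1.95 Å long (bond order 0.77).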